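In `CC/[CH:4]=[N+:8](/C)[O-:1]`, C4 carries an ethyl group and one hydrogen, and its neighbour N8 carries a methyl group and O1; N8 bears the formal positive charge and O1 the formal negative one. In `C[C:7](C(F)(F)F)=[CH2:2]`, C7 holds a methyl group and a trifluoromethyl group, while C2 is a methylene end. The product as drawn is `CC[C@H:4]1[N:8](C)[O:1][CH2:2][C@:7]1(C)C(F)(F)F`. Two bonds form, C4-C7 and O1-C2, and a ring of five atoms closes through C4, N8, O1, C2 and C7. C4-N8 drops to a single bond, and C7-C2 drops to a single bond as well. In the product, C4 keeps its ethyl group and hydrogen, N8 keeps its methyl group, and C7 keeps both of its groups; the formal charges are gone. The step drawn here, read from left to right, is a 1,3-dipolar cycloaddition of a nitrone to an alkene. The saddle point and the minima on both sides were optimised at B3LYP-D3(BJ)/def2-SVP. At the saddle point the reacting atoms form a ring of five atoms, and the transition state is exo, with methyl as the reference group. Two questions are open. How high is the barrier on these structures, and what is the reaction energy? And what number does each other level give, as a single point on the same structures? unless something else is named, barriers are counted from the separated molecules and given in electronic energy, in the gas phase, at B3LYP-D3(BJ)/def2-SVP. The optimised structures yield a barrier of 8.8 kcal/mol above the separated molecules, in electronic energy at B3LYP-D3(BJ)/def2-SVP in the gas phase. Across the whole step, the calculation finds a reaction energy that comes to -27.5 kcal/mol between the separate, relaxed molecules of the two sides, in electronic energy at B3LYP-D3(BJ)/def2-SVP in the gas phase.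

What does B3LYP/def2-SVP give? Its single point yields a barrier of 18.6 kcal/mol above the separated molecules, in electronic energy at B3LYP/def2-SVP//B3LYP-D3(BJ)/def2-SVP in the gas phase. For the whole step there is a reaction energy that comes to -18.3 kcal/mol between the separate, relaxed molecules of the two sides, in electronic energy at B3LYP/def2-SVP//B3LYP-D3(BJ)/def2-SVP in the gas phase. In electronic energy in the gas phase, the change from B3LYP-D3(BJ)/def2-SVP to B3LYP/def2-SVP//B3LYP-D3(BJ)/def2-SVP raises the barrier, counted from the separated molecules, by 9.8 kcal/mol.

The next single point changes the functional and keeps the basis set: PBE0-D3(BJ)/def2-SVP. The saddle point now stands at a barrier of 7.9 kcal/mol above the separated molecules, in electronic energy at PBE0-D3(BJ)/def2-SVP//B3LYP-D3(BJ)/def2-SVP in the gas phase. The two ends of the step are separated by a reaction energy that comes to -34.4 kcal/mol between the separate, relaxed molecules of the two sides, in electronic energy at PBE0-D3(BJ)/def2-SVP//B3LYP-D3(BJ)/def2-SVP in the gas phase. In electronic energy in the gas phase, the change from B3LYP-D3(BJ)/def2-SVP to PBE0-D3(BJ)/def2-SVP//B3LYP-D3(BJ)/def2-SVP moves the barrier, counted from the separated molecules, by 0.9 kcal/mol: the two values count as about the same.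

Keeping that functional and changing the basis set leads to PBE0-D3(BJ)/def2-TZVP. Here the calculation arrives at a barrier of 14.0 kcal/mol above the separated molecules, in electronic energy at PBE0-D3(BJ)/def2-TZVP//B3LYP-D3(BJ)/def2-SVP in the gas phase. The step as a whole comes with a reaction energy that comes to -27.9 kcal/mol between the separate, relaxed molecules of the two sides, in electronic energy at PBE0-D3(BJ)/def2-TZVP//B3LYP-D3(BJ)/def2-SVP in the gas phase. In electronic energy in the gas phase, the change from B3LYP-D3(BJ)/def2-SVP to PBE0-D3(BJ)/def2-TZVP//B3LYP-D3(BJ)/def2-SVP raises the barrier, counted from the separated molecules, by 5.2 kcal/mol.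

The final level, ωB97X-D/6-311+G(d,p), differs in functional and in basis set alike. On the structures already in hand, it yields a barrier of 14.8 kcal/mol above the separated molecules, in electronic energy at ωB97X-D/6-311+G(d,p)//B3LYP-D3(BJ)/def2-SVP in the gas phase. The whole step then carries a reaction energy that comes to -29.2 kcal/mol between the separate, relaxed molecules of the two sides, in electronic energy at ωB97X-D/6-311+G(d,p)//B3LYP-D3(BJ)/def2-SVP in the gas phase. In electronic energy in the gas phase, the change from B3LYP-D3(BJ)/def2-SVP to ωB97X-D/6-311+G(d,p)//B3LYP-D3(BJ)/def2-SVP raises the barrier, counted from the separated molecules, by 6.0 kcal/mol.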